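`CO[C:9]1=[CH:1][CH:4]=[CH:3][C@@H:5]1[SiH3:7]>>CO[C:9]1([SiH3:7])[CH:1]=[CH:4][CH:3]=[CH:5]1`

`CC(=O)O[C:9]1=[CH:1][CH:4]=[CH:3][C@@H:5]1[SiH3:7]>>CC(=O)O[C:9]1([SiH3:7])[CH:1]=[CH:4][CH:3]=[CH:5]1`

The two reactions drawn here belong to one class: read from left to right, each is a [1,5]-sigmatropic shift of a silyl group around a cyclopentadiene ring.

The single change between the two structures stands on C9: the methoxy member carries a methoxy group there, the acetoxy member an acetoxy group, and in each case the oxygen atom of that group is bonded to the ring. All other atoms are common to the two reactants. Each reactant is a five-membered carbon ring, a cyclopentadiene, with double bonds at C9-C1 and C4-C3 and with one saturated ring atom, C5, which bears a hydrogen atom and the silyl group through Si7. C5 is bonded directly to C9. In both reactions the new bond Si7-C9 forms and the bond Si7-C5 breaks. Around the ring, C9-C1 and C4-C3 each drop to a single bond, while C1-C4 and C5-C3 each rise to a double bond. The changed group sits on C9, an atom that gains a bond, and next to C5, the atom that loses one. Each product is again a cyclopentadiene, now with C9 as its saturated ring atom, holding both the silyl group and the oxygen of the methoxy or acetoxy group, while C5 keeps its hydrogen atom.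

The two barriers have the same kind of zero: the reactant at its lowest located minimum; each structure is optimised at B3LYP-D3(BJ)/def2-SVP, and the harmonic frequencies are computed on it at the same level; two barriers that lie 1.0 kcal/mol or less apart count as too close to call; the level and the medium stay the same throughout: B3LYP-D3(BJ)/def2-SVP, in the gas phase; the free energies are for 298.15 K, each molecule taken as an ideal gas at 1 atm.

In electronic energy one finds a barrier of 20.9 kcal/mol for the methoxy member and of 16.1 kcal/mol for the acetoxy member; between the two lies a gap of 4.8 kcal/mol, the acetoxy member being the lower.

In free energy, the methoxy member has a barrier of 21.2 kcal/mol and the acetoxy member one of 17.3 kcal/mol; the gap is 3.9 kcal/mol, and the lower barrier is the acetoxy member's.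

The methoxy member's barrier moves by +0.3 kcal/mol from electronic energy to free energy, the acetoxy member's by +1.2 kcal/mol; the acetoxy member's barrier less the methoxy member's makes a gap of -4.8 kcal/mol before the change and of -3.9 kcal/mol after, a move of 0.9 kcal/mol.

Across 132 counted pairs of 107 reactions in this class, the median size of a barrier's move is 0.5 kcal/mol, that of a gap's move 0.3 kcal/mol; 0.6 kcal/mol or less is the move of eight gaps in ten; where the gap is called in electronic energy, in 98 pairs, the order holds in free energy in 93, turns in none and is too close to call in 5; this pair is among those counted.

When a further pair of the class is taken up, the gap in free energy is estimated as the gap in electronic energy, plus or minus 0.6 kcal/mol in eight cases of ten; against a gap's 0.3 kcal/mol, a barrier's own median move is 0.5 kcal/mol: more, but not twice as much; the 0.6 kcal/mol comes from the spread of the gaps' moves and says nothing of the error of the harmonic treatment.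

With 0.9 kcal/mol, the move of this pair's gap lies beyond the allowance of 0.6 kcal/mol; and the order stands: the lower barrier is the acetoxy member's in electronic energy and in free energy.

How often such an estimate holds was counted on some computed cases of the class; for further cases it may hold less often.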